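What could the forecaster see, and what not? It had the drawn reactant `C=[C:9]([O:5]O)[NH:7][C:4](=O)O`, the two products `O=[C:4](O)[O:5]O` and `C=[C:9]=[NH:7]`, and the changing bonds. It had no energy, no length and no bond order from any calculation.

What do the drawings themselves say? In the reactant C9 carries the hydroperoxy oxygen O5 and the nitrogen N7, and N7 is bonded to the carboxyl carbon C4. In the products O5 sits on C4, and N7 and C9 are joined by a double bond. C4-O5 forms. N7-C4 breaks, and C9-O5 breaks. The reacting atoms C4, N7, C9 and O5 form a ring of four atoms at the transition state.

How high did the forecaster think the barrier would be? The forecaster reasoned that a four-membered arrangement of closed-shell fragments, without help from a moving hydrogen, should be costly. It also expected a price for giving up the conjugation of the carbamic acid group and that around C9. The forecaster thought that the lone pairs on O5 and on N7 could ease the exchange somewhat.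

What did it picture for the geometry? The forecaster argued that C9-O5 would have to stretch a good deal for O5 to reach C4 across the small ring, and that nitrogen would support the positive character developing on C9. The forecaster assumed that C4 could take up O5 in a tetrahedral-like arrangement with N7 still attached, so that C4-O5 should be partly made. With one bond expected to be largely broken, the forecaster concluded that the transition state would be late.

The RGD1 data set reports no path followed from this saddle point at a DFT level; it assigned the saddle point to this reaction with a trained classifier. The saddle point and the energies are the set's: electronic energies at B3LYP-D3/TZVP in the gas phase, each side as the set optimised it, each molecule on its own. Ours, at B3LYP-D3(BJ)/def2-SVP on the set's geometries, are the bond orders (Wiberg, IAO basis) and the IAO charges.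

Where does O5 stand relative to its new partner? The optimised saddle point has C4-O5 measuring 1.71 Å at the transition state, with a bond order of 0.53 for C4-O5. On that distance, the forecast of 1.75 Å for C4-O5 was 0.04 Å too long, which counts as a hit.

And relative to the carbon it leaves? Here the geometry shows C9-O5 measuring 2.00 Å, and a bond order of 0.30 for C9-O5. The forecast of 2.05 Å for C9-O5 was 0.05 Å too long, which counts as a hit.

What of the remaining ring bonds? The calculation finds N7-C4 measuring 1.72 Å, and the bond order of C9-O5 at the transition state, 0.30, is smaller than that of N7-C4, 0.55. Between nitrogen and C9 there is a bond order of 1.60 for N7-C9 at the transition state.

What does the step cost? The reaction as a whole has a reaction energy that comes to 26.0 kcal/mol. For the way back there is a reverse barrier above the separate products that comes to 42.3 kcal/mol. In the forward direction the computed energies give a 68.3 kcal/mol barrier above the reactant. Against this value, the blind forecast of 60.0 kcal/mol for the barrier was 8.3 kcal/mol too low.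

How far has each bond come at the saddle point? In shares of the change, C4-O5 has made 52% of its change in bond order at the transition state, and N7-C4 has made 52% of its change in bond order. For the third bond, C9-O5 has made 71% of its change in bond order. On average the three forming and breaking bonds stand at 58% of their change in bond order. As to the look of the transition state, the blind forecast that the transition state would be late does not hold: the saddle point is central.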